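`Fc1ccccc1/[N:6]=[CH:7]/[O:4][c:3]1ccccc1>>Fc1ccccc1[N:6]([CH:7]=[O:4])[c:3]1ccccc1`

`N#Cc1ccc(/[N:6]=[CH:7]/[O:4][c:3]2ccccc2)cc1>>N#Cc1ccc([N:6]([CH:7]=[O:4])[c:3]2ccccc2)cc1`

One class holds both reactions shown: taken from left to right as drawn, either one is a Chapman rearrangement.

The 2-fluorophenyl member and the 4-cyanophenyl member share one reacting core. On the left-hand side, a phenyl ring is bonded through its carbon C3 to the oxygen O4. O4 is bonded to C7, a carbon carrying one hydrogen, and C7 is double-bonded to the nitrogen N6, which carries an aryl ring. On the right-hand side, N6 carries three groups: the phenyl ring through C3, the aryl ring, and a formyl group made up of C7 and O4.

The same bonds change in both reactions. C3-N6 forms, and C3-O4 breaks. O4-C7 rises to a double bond, and C7-N6 drops to a single bond.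

The one group that differs is the aryl ring on N6. In the 2-fluorophenyl member, this ring has a fluorine on the ring carbon next to the one bonded to N6. In the 4-cyanophenyl member, it has a cyano group on the ring carbon opposite the one bonded to N6. On both sides of each reaction, the ring stands directly on N6, an atom whose bonds change, while the fluorine and the cyano group lie further off on that ring.

Neither kind of energy has structures of its own: structures and harmonic frequencies are those of B3LYP-D3(BJ)/def2-SVP; neither the level nor the medium changes: each number is a reaction energy at B3LYP-D3(BJ)/def2-SVP in the gas phase; one definition serves both members: right-hand side less left-hand side, taken between the reactant and the product, each at its lowest located minimum; lower means further towards the negative; at 1.0 kcal/mol or less apart, two reaction energies are too close to call; each free energy is that of ideal gases at 1 atm and 298.15 K.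

In electronic energy the 2-fluorophenyl member shows a reaction energy of -17.3 kcal/mol, the 4-cyanophenyl member one of -17.6 kcal/mol; with a difference of 0.3 kcal/mol no lower member is named.

The 2-fluorophenyl member's reaction energy in free energy amounts to -15.5 kcal/mol, the 4-cyanophenyl member's to -16.8 kcal/mol, so that the 4-cyanophenyl member lies 1.3 kcal/mol lower.

The difference, the 4-cyanophenyl member's reaction energy less the 2-fluorophenyl member's, is itself a reaction energy: that of a formal exchange, the 4-cyanophenyl member's reaction run forwards and the 2-fluorophenyl member's run backwards.

The shifts from electronic energy to free energy are +1.8 kcal/mol (the 2-fluorophenyl member) and +0.8 kcal/mol (the 4-cyanophenyl member); that takes the difference from -0.3 kcal/mol to -1.3 kcal/mol: a change of 1.0 kcal/mol.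

For this class the count runs over 178 pairs, which draw on 132 reactions: the median shift of a reaction energy is 1.0 kcal/mol in size, the median change of a difference 0.5 kcal/mol; eight in ten differences change by 0.9 kcal/mol or less; 67 pairs can be ranked in electronic energy, and in free energy the ranking is unchanged in 55, reversed in none and lost, as too close, in 12; this pair was itself counted.

In the case of one more pair from this class, carry the difference in electronic energy over unchanged; eight times out of ten the difference in free energy lies within 0.9 kcal/mol of that; the lower member stays the lower in 55 of 67 pairs that can be ranked; one reaction energy alone shifts by 1.0 kcal/mol in the median, at least double the 0.5 kcal/mol of a difference; the 0.9 kcal/mol reflects how the differences scatter, not how accurate the harmonic treatment is.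

Carried over unchanged, this pair's difference would be off by 1.0 kcal/mol, outside the 0.9 kcal/mol allowed; in electronic energy no lower member can be named, while in free energy the 4-cyanophenyl member lies lower.

How often such an estimate holds was counted on some computed cases of the class; for further cases it may hold less often.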